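Look at what hangs on the reacting atoms. On one side you have a nitrile oxide, `[O-:3][N+:2]#[C:5]c1ccccc1F`. Its carbon C5 carries a benzene ring, and that ring has a fluorine on the carbon next to the one bonded to C5. C5 is joined by a triple bond to N2, which bears a formal plus charge, and N2 is joined to O3, which bears a formal minus charge. On the other side stands the alkyne `COC(=O)[C:7]#[C:6]C(F)(F)F`. What sits on its two ends? C7 carries the methyl ester group through the carbonyl carbon, and C6 carries the trifluoromethyl group. Neither alkyne carbon has a hydrogen on it.

Here is the whole step with its labels: `Fc1ccccc1[C:5]#[N+:2][O-:3].COC(=O)[C:7]#[C:6]C(F)(F)F>>COC(=O)[c:7]1[c:5](-c2ccccc2F)[n:2][o:3][c:6]1C(F)(F)F`.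

Now read it forward. What has become joined to what? In the product C5 is bonded to C7 and O3 is bonded to C6, so two new bonds form, one at each end of the alkyne. Count around the product ring: C5, N2, O3, C6, C7, and back to C5. That makes a five-membered ring, an isoxazole, with its nitrogen and oxygen side by side. N2 and O3 are still bonded to each other there, and the drawing shows neither with a formal charge. Where do the groups end up? The ester group stands on C7, beside C5, and C5 keeps the fluorinated benzene ring. The trifluoromethyl group stands on C6, beside O3. Nothing leaves: the product holds every atom of both partners. At the saddle point, the reacting atoms form a ring of five atoms.

So how high is the barrier to this ring closure, and what happens to that figure from one setting to another?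

Each number in a solvent rests on single points at the gas-phase geometries, in electronic energy at B3LYP-D3(BJ)/def2-SVP, and is set against the gas phase; the barrier is counted from the complex of the two partners; up to 0.5 kcal/mol counts as about the same.

In the calculation, this cycloaddition has a barrier of 12.9 kcal/mol in the gas phase.

For acetonitrile, the conductor-like model lowers the barrier by 0.1 kcal/mol; SMD raises it by 0.2 kcal/mol: both count as about the same as in the gas phase.

For toluene, the conductor-like model leaves the barrier unchanged to the tenth of a kcal/mol; SMD raises it by 0.4 kcal/mol: both count as about the same as in the gas phase.

In the conductor-like model the barrier comes out about the same in acetonitrile and in toluene: 0.1 kcal/mol apart.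

The charges are IAO charges.

The labelled atoms are C5, N2 and O3 of the nitrile oxide and C7 and C6 of the alkyne: C5-C7 and O3-C6 form, while C5-N2 and C7-C6, each a triple bond as drawn, become bonds of the new ring.

At the transition state the labelled atoms bear about as much charge, signs aside, as at the reactant end of the path.

In every 100 steps computed alike whose labelled atoms bear about as much charge, signs aside, at the transition state, acetonitrile in the conductor-like model lowers the barrier in 51, raises it in 16 and leaves it about the same in 33: this step belongs to the 33 with about the same barrier; in SMD acetonitrile leaves this step's barrier about the same.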